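At the reactant end of the path, before any bond has started to change, there are two molecules: methanol, `CO`, and the ketone `COC(CC(C)=O)OC`. With labels on the reacting atoms, the whole change as drawn is `[CH3:8][OH:7].COC(C[C:1](C)=[O:6])OC>>[CH2:8]=[O:7].COC(C[C@@H:1](C)[OH:6])OC`. The step drawn here, read from left to right, is an uncatalysed transfer of two hydrogens from an alcohol to a carbonyl group.

What does the alcohol bring to the step? Its carbon, C8, carries three hydrogens and the oxygen O7, and one of those hydrogens is named H8. O7 carries C8 and the hydrogen H7. No carbon group sits on C8.

What does the ketone bring? Its reacting carbon, C1, is double-bonded to the oxygen O6 and carries two carbon groups, a methyl group and a methylene group. That methylene group leads on to a carbon bearing two methoxy groups and one hydrogen. This carbon stands two bonds away from C1, and neither methoxy group sits on a reacting atom. O6 carries C1 and nothing else.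

Where do the two named hydrogens go? H8 passes from carbon to carbon: H8-C8 breaks and H8-C1 forms. H7 passes from oxygen to oxygen: O7-H7 breaks and H7-O6 forms. Two bonds form and two break, all in the same step.

What happens between the heavier atoms? C8-O7 rises to a double bond, and C1-O6 drops to a single bond. Neither of these two bonds counts among those that form or break, and the carbon skeleton of the ketone stays intact.

What stands at the product end? Methanol has become formaldehyde, `[CH2:8]=[O:7]`, and the ketone has become the secondary alcohol `COC(C[C@@H:1](C)[OH:6])OC`. C1 now carries the former H8, O6, the methyl group and the methylene group, four different groups, and the product is drawn with one configuration at that carbon. O6 and H7 make up its hydroxy group.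

How far a bond has come means the share that it has made of its change in Wiberg bond order between the path's two ends; energies are electronic, at B3LYP-D3(BJ)/def2-SVP, in the gas phase, counted from the complex of the two partners. This step's barrier is 34.2 kcal/mol and its reaction energy +11.7 kcal/mol. At the saddle point H8-C1 measures 1.35 Å (bond order 0.45), H7-O6 measures 1.16 Å (bond order 0.47), H8-C8 measures 1.33 Å (bond order 0.48) and O7-H7 measures 1.22 Å (bond order 0.40).

There the four forming and breaking bonds have come 51% of their way on the mean; in its class, 40 steps computed alike, the median is 51% and eight of ten lie between 47% and 54%: this step lies inside that span. Halved at the median of their reaction energies, +5.8 kcal/mol, these steps show a median of 50% at the saddle points of the less uphill half and of 53% in the other half: in this class the bonds have come less far at the saddle points of the less uphill steps; this step is of the more uphill half. Three classes computed alike, in the order of their median reaction energies, each with that median and with the median of how far the bonds have come at its saddle points: a diimide reduction of an alkene, 229 steps: -71.4 kcal/mol, 21%; a 1,3-dipolar cycloaddition of a nitrone to an alkene, 397 steps: -20.2 kcal/mol, 39%; this step's class, 40 steps: +5.8 kcal/mol, 51%. On a next step of this step's class allow for 4 points to either side of the class's median: eight of ten or more of its steps lie within that; less far the less uphill that next step is.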